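How close can somebody come to the barrier and the transition state of this step with nothing but the structures to look at?

Let us begin with what the forecaster had in hand and what it lacked. It could see the structures, the bonds that change, the level, the medium and the question asked, and it saw no number of the calculation: no energy, no length, no bond order. The step, as drawn, is this: `C[C:9]1=[N+:2]([O-:5])CCC1.C/[CH:8]=[CH:7]\C=O>>C[C@@:9]12CCC[N:2]1[O:5][C@@H:7](C=O)[C@H:8]2C`.

As drawn, from left to right, this step is a 1,3-dipolar cycloaddition of a nitrone to an alkene.

Partner A is `C[C:9]1=[N+:2]([O-:5])CCC1`, which bears N2, O5 and C9, and partner B is `C/[CH:8]=[CH:7]\C=O`, which bears C7 and C8.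

Read the drawing slowly. Partner A is a five-membered ring. Its nitrogen carries a positive formal charge and a negatively charged oxygen, and a double bond runs from that nitrogen to a ring carbon bearing a methyl group. Partner B is a short open chain, with a carbon-carbon double bond between a methyl group at one end and a formyl group at the other. In the labels, C9 is the ring carbon with the methyl group, O5 is the oxygen on N2, C8 bears the methyl group of partner B and C7 bears the formyl group. Two bonds form, C9-C8 and O5-C7. C9-N2 drops to a single bond, and C8-C7 drops to a single bond. In the product, C9 carries no hydrogen: it is bonded to its methyl group, to a ring carbon, to N2 and to C8.

From these drawings the forecaster reasoned toward a barrier, two lengths and the position of the transition state. The forecaster reasoned that partner A would be the electron-rich partner and partner B the electron-poor one. It reasoned that the orbital match should therefore be good. It also expected the methyl groups on C9 and C8 to raise the barrier. The forecaster concluded that a figure for the barrier should come from weighing the two. The forecaster thought that two new sigma bonds and a new ring should make the step strongly exothermic. It reasoned that such a step should have an early transition state. It expected both forming bonds to be still long there. It expected the carbon-oxygen bond to be the longer of the two.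

Now we can go through the calculation, one question at a time. Begin with the frontier orbitals of the two partners. Partner A has the HOMO of partner A at -5.5 eV at B3LYP-D3(BJ)/def2-SVP and the LUMO of partner A at -0.2 eV at B3LYP-D3(BJ)/def2-SVP. Partner B has the HOMO of partner B at -6.9 eV at B3LYP-D3(BJ)/def2-SVP and the LUMO of partner B at -1.9 eV at B3LYP-D3(BJ)/def2-SVP. The gap from the HOMO of partner B to the LUMO of partner A at B3LYP-D3(BJ)/def2-SVP, 6.7 eV, is larger than the gap from the HOMO of partner A to the LUMO of partner B at B3LYP-D3(BJ)/def2-SVP, 3.6 eV.

How high is the climb? One convention comes in at this point: energies are given in electronic energy at ωB97M-V/def2-TZVP//B3LYP-D3(BJ)/def2-SVP in the gas phase and a barrier is counted from the separated molecules, unless something else is named. The path computed for this step runs through the exo saddle point. With the saddle point and the minima on both sides kept as optimised at B3LYP-D3(BJ)/def2-SVP, the barrier in electronic energy above the separated molecules in the gas phase comes to 8.1 kcal/mol at B3LYP-D3(BJ)/def2-SVP, 18.9 kcal/mol at B3LYP/6-31G(d), 9.6 kcal/mol at M06-2X/6-31G(d), 15.3 kcal/mol at ωB97X-D/def2-TZVP and 13.9 kcal/mol at ωB97M-V/def2-TZVP. The blind forecast of 14.0 kcal/mol for the barrier in electronic energy above the separated molecules at ωB97M-V/def2-TZVP//B3LYP-D3(BJ)/def2-SVP in the gas phase turned out 0.1 kcal/mol too high, which counts as a hit. The whole step, from the two partners to the product, comes to a -27.8 kcal/mol reaction energy at ωB97M-V/def2-TZVP//B3LYP-D3(BJ)/def2-SVP in the gas phase, in electronic energy, between the separate, relaxed molecules of the two sides.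

How long are the forming bonds at the saddle point? The optimised structure has C9-C8 measuring 1.99 Å at the transition state. The forecast of 2.18 Å for C9-C8 turned out 0.19 Å too long. Its oxygen end has O5-C7 measuring 2.23 Å. The forecast of 2.30 Å for O5-C7 turned out 0.07 Å too long, which counts as a hit. For scale, the finished product carries C9-C8 measuring 1.56 Å at the product end of the path and O5-C7 measuring 1.43 Å.

That leaves the question of how far the changes have gone at the saddle point. Here a second convention is needed: bond orders are Wiberg bond orders in the IAO basis and charges are IAO charges, at B3LYP-D3(BJ)/def2-SVP. The forming bonds appear as C9-C8 with a bond order of 0.52 at the transition state and O5-C7 with a bond order of 0.30. The two bonds drawn double in the partners appear as C9-N2 with a bond order of 1.19 and C8-C7 with a bond order of 1.35. Put as progress, C9-C8 stands at 55% of its change in bond order, and O5-C7 stands at 31% of its change in bond order. On average the two forming bonds stand at 43% of their change in bond order. Across the forming bonds the saddle point has a synchronicity of 0.73 at the transition state. Along the path the bonds change in one stage. The blind forecast that the transition state would be early does not hold: the transition state is central.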